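`CC(C)c1ccc[c:9]([N+:6]#[C-:2])c1`

C9-C2 has to form and C9-N6 has to break, as the drawn step shows: `CC(C)c1ccc[c:9]([N+:6]#[C-:2])c1>>CC(C)c1ccc[c:9]([C:2]#[N:6])c1`. The molecule on the left is `[C-]#[N+]c1cccc(C(C)C)c1` and the molecule on the right is `CC(C)c1cccc(C#N)c1`. The step drawn here, read from left to right, is a rearrangement of an isocyanide to a nitrile.

A synthetic chemist starts by looking at which atoms change partners. In the reactant, C9 is one carbon of a six-membered benzene ring, and it carries N6. N6 is joined to C9 on one side and to C2 on the other, with a triple bond to C2. C2 stands at the end of the group and carries nothing else, neither hydrogen nor carbon. The drawing puts a formal positive charge on N6 and a formal negative charge on C2.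

In the product, the order of the two atoms on the ring is reversed. C9 carries C2, C2 carries N6 through a triple bond, and N6 stands at the end with nothing else on it. Neither atom has a formal charge any more. Both molecules hold the same atoms; nothing enters and nothing leaves. Counting the changes gives one bond that forms and one bond that breaks. A triple bond between C2 and N6 is drawn on both sides of the arrow, and those two atoms stay joined. What differs is which of the pair holds on to the ring: C9 is bonded to N6 in the reactant and to C2 in the product.

Now for what sits around the reacting atoms. The two ring carbons on either side of C9 are plain ring positions, each bearing one hydrogen. The one other substituent on the ring is an isopropyl group, a carbon bearing two methyl groups. It stands meta to C9, with one ring carbon between C9 and the ring carbon that bears it. That group is drawn the same on both sides of the arrow, and none of its bonds is among the changes. The atoms bonded to C2 and N6 in these two structures are each other and C9, and no substituent of any other kind stands on either of them.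

How far a bond has come means the share that it has made of its change in Wiberg bond order between the path's two ends; energies are electronic, at B3LYP-D3(BJ)/def2-SVP, in the gas phase, counted from the minimum at the reactant end of the path. 42.1 kcal/mol is the barrier, -19.2 kcal/mol the reaction energy. At the saddle point C9-C2 measures 1.64 Å (bond order 0.68) and C9-N6 measures 1.79 Å (bond order 0.44). At the saddle point the two forming and breaking bonds have come 61% of their way on the mean; its class, 195 steps computed alike, has a median of 61%, with eight of ten from 53% to 62%: this step lies at that median. Beside two other classes computed alike, from the most downhill on, each with its median reaction energy and the median of how far the bonds have come at its saddle points: 405 steps of the kind a 1,3-dipolar cycloaddition of a sulfine (a thiocarbonyl oxide) to an alkyne: -57.5 kcal/mol, 30%; this step's own class, 195 steps: -19.3 kcal/mol, 61%; 210 steps of the kind a Diels-Alder reaction of an azine with an alkene: -7.0 kcal/mol, 42%. Eight of ten or more of the steps of this step's class keep within 8 points of its median; allow for as much on a next step of the class. At the more reliable ωB97M-V/def2-TZVP the median reaction energy for the 1,3-dipolar cycloaddition of a sulfine to an alkyne would be about -50 kcal/mol in place of -57.5 kcal/mol. At ωB97M-V/def2-TZVP the median reaction energy for the Diels-Alder reaction of an azine with an alkene would be about -13 kcal/mol in place of -7.0 kcal/mol.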